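I read the drawing before anything else. The reactant is `C=[C:2]([CH:1]=O)[CH:7](C)[NH2:8]`. C2 carries three things: a terminal methylene group through a double bond, the aldehyde carbon C1, and C7. C7 carries a methyl group, one hydrogen and the amino nitrogen N8. C1 has its carbonyl oxygen and one hydrogen.

The products are `C=[C:2]=[CH:7]C` and `O=[CH:1][NH2:8]`. I compare the two sides. N8-C1 forms. C2-C1 breaks. C7-N8 breaks. C7-C2 rises to a double bond. The four labelled atoms make a ring of four at the saddle point. I commit to that bookkeeping.

What would one expect from the drawing alone? The forecaster reasoned that a four-membered array of this kind should be costly. It thought the cumulated double bonds of the product should add to the cost. The forecaster argued that the carbonyl carbon would take up the nitrogen lone pair readily, and, mistakenly, that negative character building at C2 could spread over a neighbouring vinyl unit; in fact C2 is itself a vinyl carbon, and that charge would sit in a σ orbital at right angles to the alkene's π bond. The forecaster reasoned that these two helps, as it saw them, should keep the barrier somewhat under the worst cases of this type. The forecaster pictured the nitrogen attack draining the bond from C2 to C1, so that this bond should be well stretched. The bond from C7 to N8 was thought to have no such push, so it should stay comparatively short and be the less advanced of the two.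

The saddle point and the energies are the RGD1 data set's: electronic energies at B3LYP-D3/TZVP in the gas phase, each side as the set optimised it, each molecule on its own. The set assigned the saddle point to this reaction with a trained classifier and reports no path followed from it at a DFT level. Bond orders (Wiberg, IAO basis) and IAO charges are ours, at B3LYP-D3(BJ)/def2-SVP on the set's geometries.

Now the ring itself. How long are its three forming and breaking bonds? The calculation gives 1.53 Å for N8-C1 and 1.67 Å for C2-C1 and 2.22 Å for C7-N8 at the transition state. On the carbon-carbon bond: the forecast of 2.15 Å for C2-C1 was 0.48 Å too long. On the carbon-nitrogen bond that breaks: the forecast of 1.85 Å for C7-N8 was 0.37 Å too short.

How far has each bond come? The bond orders say that C2-C1 has made 34% of its change in bond order, and C7-N8 has made 69% of its change in bond order. For the new bond, N8-C1 has made 69% of its change in bond order. On the two breaking bonds: the blind forecast that C2-C1 would be further along than C7-N8 at the transition state does not hold: at the transition state, C2-C1 is less advanced than C7-N8. I also note that the bond order of C2-C1 at the transition state, 0.70, is larger than that of C7-N8, 0.31. The fourth side of the ring shows a C7-C2 bond order of 1.26 at the transition state.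

Where does the saddle point stand between the two sides? By the calculation, on average the three forming and breaking bonds stand at 57% of their change in bond order, and the transition state is central.

Only now the energies. How high is the climb? The calculation gives a 64.8 kcal/mol barrier above the reactant. On that height: the blind forecast of 52.0 kcal/mol for the barrier was 12.8 kcal/mol too low. Comparing the two sides, the calculation gives a reaction energy that comes to 14.0 kcal/mol. For the back reaction it gives a reverse barrier of 50.8 kcal/mol above the separate products.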